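`COC[N:1]=[N+:5]=[N-:4].CC(=O)[C:2](C)=[CH2:8]>>COC[N:1]1[N:5]=[N:4][CH2:8][C@:2]1(C)C(C)=O`

`C[N:1]=[N+:5]=[N-:4].CC(=O)[C:2](C)=[CH2:8]>>CC(=O)[C@@:2]1(C)[N:1](C)[N:5]=[N:4][CH2:8]1`

As drawn, from left to right, either reaction is a 1,3-dipolar cycloaddition of an azide to an alkene.

What stays the same in both reactions: the alkene partner, `[CH2:8]=[C:2](C)C(C)=O`, and the three-nitrogen chain it meets. The alkene is a ketone with a terminal double bond: C8 is a methylene end, and C2 carries a methyl group and an acetyl group. The azide chain runs N1, N5, N4, with the substituent on N1, a formal plus charge on the middle atom N5 and a formal minus charge on the end atom N4. In the methoxymethyl member and the methyl member alike, two bonds form: N1-C2 and N4-C8. The C2-C8 double bond drops to a single bond, and N1-N5 drops to a single bond. The one change is the group on N1. The methoxymethyl member starts from `COC[N:1]=[N+:5]=[N-:4]`, with a methylene on N1 that carries a methoxy oxygen; the methyl member starts from `C[N:1]=[N+:5]=[N-:4]`, with a methyl group on N1. That group sits directly on an atom that takes on a new bond. Each product is a five-membered ring of N1, N5, N4, C8 and C2, a triazoline with a double bond between N5 and N4. Its C2 is a quaternary carbon holding methyl, acetyl, N1 and C8, and its N1 keeps the varied group.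

For either member a barrier is the height above the separated molecules; at 1.0 kcal/mol or less a gap counts as too close to call; all barriers here are electronic energies in the gas phase; the energies at both levels rest on the geometries optimised at B3LYP-D3(BJ)/def2-SVP.

The methoxymethyl member's barrier stands at 20.7 kcal/mol and the methyl member's at 19.2 kcal/mol at M06-2X/def2-TZVP, a gap of 1.5 kcal/mol with the methyl member as the lower.

At ωB97M-V/def2-TZVP, the methoxymethyl member has a barrier of 18.1 kcal/mol and the methyl member one of 17.0 kcal/mol, a gap of 1.1 kcal/mol with the methyl member as the lower.

From M06-2X/def2-TZVP to ωB97M-V/def2-TZVP the methoxymethyl member's barrier moves by -2.6 kcal/mol and the methyl member's by -2.2 kcal/mol: the gap (the methyl member's barrier less the methoxymethyl member's) goes from -1.5 kcal/mol to -1.1 kcal/mol and so moves by 0.4 kcal/mol.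

Over 648 counted pairs, made of 640 reactions of this class, a single barrier moves by a median of 2.3 kcal/mol, the gap of a pair by a median of 0.2 kcal/mol, signs left aside; eight of ten gaps stay within 0.4 kcal/mol; where the gap is called at M06-2X/def2-TZVP, in 374 pairs, the order holds at ωB97M-V/def2-TZVP in 353, turns in none and is too close to call in 21; the count takes in this pair too.

With a further pair of the class in view, take the gap at M06-2X/def2-TZVP as the estimate of the gap at ωB97M-V/def2-TZVP, usually to within 0.4 kcal/mol; a barrier by itself moves by 2.3 kcal/mol in the median, at least twice as far as a gap (0.2 kcal/mol); none of these numbers says how accurate either level is.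

This pair's gap moves by 0.4 kcal/mol, within the allowance of 0.4 kcal/mol; and the order stands: the lower barrier is the methyl member's at M06-2X/def2-TZVP and at ωB97M-V/def2-TZVP.

How often such an estimate holds was counted on some computed cases of the class; for further cases it may hold less often.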